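How high is the barrier for this step, and what does its transition state look like: `C[C:7](C)=[N:1][CH2:3][C:8](C)(C)[CH3:6]>>C[C:7](C)=[NH+:1][CH2-:3].C[C:8](C)=[CH2:6]`?

The forecaster pictured one molecule falling apart into two while a hydrogen moved across inside it. Let us read the drawing before we follow that thought. On the left, N1 carries a double bond to C7 and a single bond to C3. C3 is joined to the quaternary carbon C8, which bears three methyl groups, and one of these is C6, the carbon holding H6. On the right, C3 carries a negative formal charge beside a positive N1, which now holds the former H6, and the second fragment is an alkene. So C8-C3 breaks, C6-H6 breaks and N1-H6 forms, while C8-C6 rises to a double bond.

Now follow the reasoning from those structures. It reasoned that H6 would travel through a ring of five atoms and reach N1 at an awkward angle. The forecaster argued that C8-C3 would be a strong carbon-carbon bond and, mistakenly, that there was nothing to help it break, when in fact the neighbouring C7-N1 double bond can delocalise the electrons left on C3. It thought that the separated charges on C3 and N1 would leave the products uphill of the reactant. The forecaster inferred that the transition state should resemble the products and be late. The forecaster guessed a figure for the barrier, a distance for C8-C3 and a distance for C6-H6.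

Now let us go through the calculation item by item, and you can check each point as we reach it. The saddle point has a single imaginary frequency of 831i cm-1, and the path has a single stage.

Start with the carbon-carbon bond that breaks. The optimised structures have C8-C3 at 1.54 Å at the reactant end of the path and C8-C3 at 2.18 Å at the transition state. The forecast of 2.25 Å for C8-C3 came out 0.07 Å too long, which counts as a hit.

Turn next to the carbon-hydrogen bond on the methyl group. For this bond the path offers C6-H6 at 1.10 Å at the reactant end of the path and C6-H6 at 1.63 Å at the transition state. On this distance, the forecast of 1.45 Å for C6-H6 came out 0.18 Å too short.

The hydrogen also has a new partner to look at. The nitrogen end of its journey shows N1-H6 at 1.16 Å, and then N1-H6 at 1.02 Å at the product end of the path.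

What is the moving atom doing at the top of the climb? Three short statements describe the motion there. Of the stretching of the three forming and breaking bonds in the imaginary mode, C6-H6 makes up 64%. Of the stretching of the three forming and breaking bonds in the imaginary mode, N1-H6 makes up 33%. Of the stretching of the three forming and breaking bonds in the imaginary mode, C8-C3 makes up 3%.

Lengths leave the bonding itself open, so we turn to bond orders, and here you need one convention. For what follows, the charges are IAO charges and the bond orders are of Wiberg's kind, in the IAO basis, at B3LYP-D3(BJ)/def2-SVP. The saddle point carries an N1-H6 bond order of 0.59 at the transition state, a C8-C3 bond order of 0.40 and a C6-H6 bond order of 0.28. The bond order of C6-H6 at the transition state, 0.28, is smaller than that of C8-C3, 0.40. The remaining bonds of the change are worth reading as well: the same structure has a C3-N1 bond order of 1.19 at the transition state, a C8-C6 bond order of 1.42 and a C7-N1 bond order of 1.64.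

How far has each of the three main bonds come? Take them one at a time. N1-H6 has made 68% of its change in bond order. C6-H6 has made 72% of its change in bond order. C8-C3 has made 59% of its change in bond order. For the hydrogen's two bonds, at the transition state, C6-H6 and N1-H6 are about equally far along, and along the path C6-H6 and N1-H6 change together. The step as a whole has a synchronicity of 0.94 at the transition state, and on average the three forming and breaking bonds stand at 66% of their change in bond order at the transition state.

Now the look of the transition state. The blind forecast that the transition state would be late holds: the transition state is late.

Charges offer one further view of the moving atoms, and each is best read as a pair. H6 carries 0.13 e on H6 at the reactant end of the path and then 0.21 e on H6 at the transition state. N1 has -0.30 e on N1 at the reactant end of the path and then -0.11 e on N1 at the transition state. For the carbon of the new end group, the values are -0.13 e on C3 at the reactant end of the path and then -0.34 e on C3 at the transition state.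

That leaves your question about the energy, and it needs one convention of its own: unless something else is named, an energy here is an electronic energy at ωB97M-V/def2-TZVP on geometries from B3LYP-D3(BJ)/def2-SVP in the gas phase, and a barrier is counted from the minimum at the reactant end of the path. The calculation gives a 56.4 kcal/mol reaction energy in electronic energy between the minima at the two ends of the path at ωB97M-V/def2-TZVP//B3LYP-D3(BJ)/def2-SVP in the gas phase.

And the climb itself? The barrier in electronic energy above the minimum at the reactant end of the path in the gas phase, always with the saddle point and the minima on both sides as optimised at B3LYP-D3(BJ)/def2-SVP, comes to 69.9 kcal/mol at B3LYP-D3(BJ)/def2-SVP, 77.2 kcal/mol at M06-2X/def2-TZVP and 79.4 kcal/mol at ωB97M-V/def2-TZVP. The blind forecast of 68.0 kcal/mol for the barrier in electronic energy above the minimum at the reactant end of the path at ωB97M-V/def2-TZVP//B3LYP-D3(BJ)/def2-SVP in the gas phase came out 11.4 kcal/mol too low.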